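Start with what is attached to the reacting atoms in `C[C:1](C)=[C:3]=O.CC(=O)[C:6]#[CH:5]>>CC(=O)[C:6]1=[CH:5][C:3](=O)[C:1]1(C)C`: two methyl groups sit on C1, an oxygen sits on C3, an acetyl group sits on C6, and a hydrogen sits on C5.

As drawn, from left to right, this step is a [2+2] cycloaddition of a ketene with an alkyne to a cyclobutenone.

The left-hand molecule is dimethylketene, in which C1 is double-bonded to C3 and C3 is double-bonded to its oxygen. The right-hand molecule is a terminal alkyne with a triple bond between C5 and C6, and with C6 attached to the carbonyl carbon of the acetyl group. Two bonds form. C1-C6 joins the ketene carbon bearing the methyl groups to the alkyne carbon bearing the acetyl group. C3-C5 joins the central ketene carbon to the alkyne carbon bearing the hydrogen. C1-C3 drops to a single bond, and C5-C6 drops to a double bond. The product ring has four carbons, C1, C3, C5 and C6, and C3 is its carbonyl carbon.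

The structures are the gas-phase ones throughout, and a solvent model is laid on them in single-point calculations; one level serves throughout, B3LYP-D3(BJ)/def2-SVP, and the energies are electronic; each barrier stands above the separated molecules. From the gas phase to a conductor-like polarizable continuum model of toluene this step's barrier goes from 17.0 kcal/mol to 17.2 kcal/mol, and the shift is +0.2 kcal/mol. With 102 steps of this class counted, the median shift of the barrier is -0.9 kcal/mol; eight of ten lie between -1.5 kcal/mol and -0.2 kcal/mol; this step belongs to those counted and lies above that span. With a further step of the class in view, its barrier in the gas phase less 0.9 kcal/mol stands for the one in the conductor-like model of toluene; the margin on that is 0.7 kcal/mol, the span's greatest distance from the median; the margin tells how well the one medium's barrier can stand in for the other's, nothing on the continuum model's accuracy; at 0.7 kcal/mol the margin is over half of the median's 0.9 kcal/mol: the rule says which way the barrier shifts rather than how far. Worked through for this step, 17.0 kcal/mol less 0.9 kcal/mol equals 16.1 kcal/mol; computed in the conductor-like model of toluene, the barrier is 17.2 kcal/mol, so that 1.1 kcal/mol lies between the two, outside the margin; the barrier in the gas phase, left as it is, lies 0.2 kcal/mol from the value computed in the conductor-like model of toluene: nearer than the rule's estimate.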